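A: Take this molecule: `C[C:6](C)(c1ccccc1)[N:4]1[CH2:1][CH2:8][CH:2]([NH:3]C(=O)c2ccc(C(=O)N3CCN(Cc4ccc(F)cc4)CC3)cn2)[CH2:5][CH2:7]1`.

B: Start at the far end, with a fluorobenzyl group on a piperazine nitrogen. The opposite piperazine nitrogen belongs to an amide, and that amide carbonyl sits on a pyridine ring.

A: A further amide on the pyridine leads through N3 to C2 of a piperidine ring. Across that ring lies N4, which carries C6, a fully substituted carbon with methyl groups and a phenyl ring.

B: No bond forms or breaks: this is a piperidine ring leaving its chair. The atoms C7-C5-C2-C8-C1-N4 make up the moving part, and C2 and N4 hold the ring's only substituents.

A: Where do the numbers come from?

B: Behind the structures and energies stands OrbMol v2, a neural network potential. What do you read for the substituents at the start?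

A: N3 on C2 is axial and C6 on N4 is equatorial in the starting chair. The path starts from this chair, which need not be the lower one.

B: And where does the ring go from there?

A: From the chair the ring goes over to a boat-like form. 

B: What happens at N4, with C6 attached?

A: The sum of the three bond angles at N4 goes from about 340° in the chair to 353° at the top and to about 350° in the boat-like form.

B: And the ring as a whole?

A: The total pucker of the ring reads 0.58 Å at the top, against 0.58 Å in the chair and 0.69 Å in the boat-like form.

B: What stands behind the calculated energies?

A: The potential stands in for ωB97M-V with def2-TZVPD. Now take the climb itself.

B: What does it cost?

A: Counting starts at the starting form, with gas-phase electronic energy, except where stated. The path crosses a 9.8 kcal/mol barrier in electronic energy, and the step carries a free energy barrier of 9.9 kcal/mol at 298 K (low modes treated after Grimme). The path was followed from a single initial conformer.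

B: And where does the boat-like form end up?

A: The second minimum sits 7.8 kcal/mol above the first in electronic energy. The free energy of the step at 298 K comes to 7.4 kcal/mol. From that form the ring faces a return barrier of 2.0 kcal/mol in electronic energy. This is the first leg of a ring inversion; the way on to the other chair was not computed.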